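How high is the barrier when the amide on this molecule swings round its carbon-nitrogen bond? Here is the drawing: `CO[C@@H]1[C@@H](O)[C@@H](O)[C@H](Oc2ccc3c(oc(=O)[c:4]([NH:6][C:5](=[O:1])[CH:7]4CC4)[cH:2]3)c2C)OC1(C)C`. The moving part is C5-N6, which joins the carbonyl carbon C5, bearing O1 and the cyclopropyl ring through C7, to N6, which carries H6 and the ring carbon C4. The step is a rotation around the carbon-nitrogen bond of an N-aryl amide. C4 belongs to the lactone ring of a fused coumarin core, with C2 as its neighbour, and the far end of that core holds, through an ether oxygen, a sugar ring with a methoxy group, hydroxyl groups and a gem-dimethyl carbon. The source of the structures and energies is a neural network potential, OrbMol v2.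

The forecaster began from the amide bond C5-N6, reasoning that turning it broke the overlap between the nitrogen lone pair and the carbonyl. The start, with H6 on the side of O1, struck the forecaster as the less favourable cis-type amide, with C4 pressed against the cyclopropyl group and the coumarin ring forced out of the amide plane. The end form, with C4 beside O1, looked able to lie flat, with the hydrogen on C2 in contact with O1 and H6 pointing at the lactone carbonyl, and the forecaster judged it clearly lower. A plain secondary amide seemed to demand a fair climb from its stable form. Here, though, the forecaster saw the nitrogen sharing its electrons with the electron-poor unsaturated lactone and the cyclopropyl group donating a little into the carbonyl, and both seemed to cut the cost. At the transition state the forecaster pictured the nitrogen going pyramidal and C5-N6 stretching toward a single bond.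

Gas-phase electronic energy is meant, measured from the first minimum. The step climbs an 11.4 kcal/mol barrier. The path started from one starting conformer. The guess for the barrier, 12.5 kcal/mol, came out 1.1 kcal/mol too high. The step ends 6.3 kcal/mol below its start. The same profile holds a barrier of 17.7 kcal/mol for the way back. On end minus start the forecaster gave -5.5 kcal/mol, which is 0.8 kcal/mol too high.

Now the shape along the path. The side of O1 is held by H6 in the form it leaves and by C4 in the form it reaches. The dihedral angle O1-C5-N6-H6 passes from about 15° through 69° in the transition state to about 180°. At the transition state the dihedral angle O1-C5-N6-C4 comes to -66°; it is about -170° in the form it leaves and about 0° in the form it reaches. At the transition state H6 and C4 straddle the carbonyl plane and lean toward O1. At the transition state C5-N6 comes to 1.45 Å; it is 1.38 Å in the form it leaves and 1.37 Å in the form it reaches. The guess for the axis at the saddle point, 1.44 Å, ended up 0.01 Å too short.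

Then the atoms around the nitrogen and the cyclopropyl carbon. The sum of the three bond angles at N6 moves from 360° through about 345° in the transition state to 360°. At the transition state C5-C7 comes to 1.48 Å; it is 1.49 Å in the form it leaves and 1.49 Å in the form it reaches. At the saddle point the twist about C4-N6 (zero when flat) comes to about 25°; it is about 30° in the form it leaves and about 0° in the form it reaches. The potential was fitted to ωB97M-V in def2-TZVPD. The sugar ring sits at the far end of the core throughout. Just one of the two ways over the top was computed.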